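`C[Si](C)(C)[C:5]([CH:7]=[CH2:3])=[CH2:4].N#C[C:6]#[C:9]C#N>>C[Si](C)(C)[C:5]1=[CH:7][CH2:3][C:6](C#N)=[C:9](C#N)[CH2:4]1`

`C[C:5]([CH:7]=[CH2:3])=[CH2:4].N#C[C:6]#[C:9]C#N>>C[C:5]1=[CH:7][CH2:3][C:6](C#N)=[C:9](C#N)[CH2:4]1`

Taken from left to right as drawn, the one reaction is a Diels-Alder reaction with an alkyne as the dienophile and so is the other.

Both the trimethylsilyl member and the methyl member use the same alkyne: C6 and C9 are joined by a triple bond, and each of those two carbons carries a cyano group. Both also start from the same four-carbon diene chain, which runs from the methylene end C3 through C7 and C5 to the methylene end C4, with C3-C7 and C5-C4 drawn as double bonds. Each left-hand side is two molecules, the diene and the alkyne. Each right-hand side is one molecule, a six-membered carbon ring running C3, C7, C5, C4, C9, C6. That ring has two bonds that the left-hand side lacks: C3-C6 forms and C4-C9 forms, both single. C3-C7 drops to a single bond, and so does C5-C4. C7-C5 rises to a double bond. C6-C9, a triple bond on the left, is a double bond on the right. The one group that is changed is on C5: a trimethylsilyl group, bonded through silicon, in the trimethylsilyl member, and a methyl group in the methyl member. It stands on C5 on both sides of each reaction, directly on an atom whose bonds change, and next to C4, one end of a new bond.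

Both reaction energies are defined alike: the difference between the separate, relaxed molecules of the two sides, with the left-hand side subtracted; structures are not part of the comparison: reactants and products are those of B3LYP-D3(BJ)/def2-SVP, and so are the harmonic frequencies; a difference of 1.0 kcal/mol or less is too close to call; above that, the lower reaction energy is the more negative or less positive one; only the kind of energy changes; level and medium stay B3LYP-D3(BJ)/def2-SVP and the gas phase; each free energy is that of ideal gases at 1 atm and 298.15 K; two molecules end as one in both reactions: translation and rotation are given up for vibration, a loss of entropy that the free energy counts and the electronic energy does not.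

In electronic energy the reaction energy of the trimethylsilyl member is -69.7 kcal/mol and that of the methyl member -68.5 kcal/mol; the trimethylsilyl member's reaction energy is the lower of the two, by 1.2 kcal/mol.

Taken in free energy, the reaction energy is -54.5 kcal/mol in the trimethylsilyl member's case and -52.9 kcal/mol in the methyl member's; the trimethylsilyl member's reaction energy is the lower of the two, by 1.6 kcal/mol.

The difference, the methyl member's reaction energy less the trimethylsilyl member's, is what a formal exchange would cost or give: the methyl member's reaction forwards together with the trimethylsilyl member's backwards.

The trimethylsilyl member's reaction energy shifts by +15.2 kcal/mol between electronic energy and free energy; the methyl member's shifts by +15.6 kcal/mol: the difference goes from +1.2 kcal/mol to +1.6 kcal/mol, a change of 0.4 kcal/mol.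

For this class the count runs over 67 pairs, which draw on 89 reactions: the median shift of a reaction energy is 16.5 kcal/mol in size, the median change of a difference 0.4 kcal/mol; eight in ten differences change by 0.6 kcal/mol or less; for the 53 pairs that can be ranked in electronic energy, the ranking in free energy is the same in 51, reversed in none and too close to call in 2; this pair was itself counted.

For one more pair from the class, take the difference as it stands in electronic energy and use that value in free energy: eight pairs out of ten stay within 0.6 kcal/mol; the lower member stays the lower in 51 of 53 pairs that can be ranked; single reaction energies are shifted at least twice as much, 16.5 kcal/mol against 0.4 kcal/mol in the median; the 0.6 kcal/mol reflects how the differences scatter, not how accurate the harmonic treatment is.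

In this pair the difference changes by 0.4 kcal/mol, within the rule's 0.6 kcal/mol; and the trimethylsilyl member keeps the lower reaction energy from electronic energy to free energy.

How often such an estimate holds was counted on some computed cases of the class; for further cases it may hold less often.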